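`CC(=O)C1(C)CC[C:9](=[O+:2][O-:5])[CH2:7]C1`

We start with two bonds, H7-O5 and H7-C7, in this reaction: `CC(=O)C1(C)CC[C:9](=[O+:2][O-:5])[CH2:7]C1>>CC(=O)[C@@]1(C)CC[C:9]([O:2][OH:5])=[CH:7]C1`. Reading across the arrow, H7-O5 forms and H7-C7 breaks. In the same step, C7-C9 rises to a double bond and C9-O2 drops to a single bond. On the left, O2 bears the positive formal charge and O5 the negative one, and on the right both oxygens are neutral. The drawn ring has six members, and one of its carbons carries a methyl group and an acetyl group.

The step drawn here, read from left to right, is a 1,4-shift of a hydrogen from the syn alkyl group of a carbonyl oxide to its end oxygen.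

Now let us ask how high the climb to this saddle point is. Which kind of energy do we quote? Which level do we quote it at? How far does the number move from one choice to the next?

We need a convention before we write anything on the board. Unless the sentence names something else, read every energy as electronic energy at ωB97M-V/def2-TZVP on geometries from B3LYP-D3(BJ)/def2-SVP in the gas phase and every barrier as measured from the minimum at the reactant end of the path. On that footing, the calculation places the step at a 14.5 kcal/mol barrier above the minimum at the reactant end of the path, in electronic energy at ωB97M-V/def2-TZVP//B3LYP-D3(BJ)/def2-SVP in the gas phase.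

Let us stay on this saddle point and walk through the kinds of energy. With zero-point energy, we write an 11.9 kcal/mol barrier above the minimum at the reactant end of the path, in electronic energy with zero-point energy at ωB97M-V/def2-TZVP//B3LYP-D3(BJ)/def2-SVP in the gas phase. Enthalpy is the next entry on our board, with an 11.5 kcal/mol barrier above the minimum at the reactant end of the path, in enthalpy at ωB97M-V/def2-TZVP//B3LYP-D3(BJ)/def2-SVP in the gas phase. Free energy comes next, and its harmonic form carries a 12.6 kcal/mol barrier above the minimum at the reactant end of the path, in free energy (harmonic, 1 atm) at ωB97M-V/def2-TZVP//B3LYP-D3(BJ)/def2-SVP in the gas phase. Giving the low modes their own treatment, we arrive at a 12.3 kcal/mol barrier above the minimum at the reactant end of the path, in free energy (low modes after Grimme, 1 atm) at ωB97M-V/def2-TZVP//B3LYP-D3(BJ)/def2-SVP in the gas phase.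

For a dissolved species, the standard state is the reference concentration at which its free energy is quoted. On the molar footing, the harmonic treatment has a 12.6 kcal/mol barrier above the minimum at the reactant end of the path, in free energy (harmonic, 1 M) at ωB97M-V/def2-TZVP//B3LYP-D3(BJ)/def2-SVP in the gas phase. The low-mode treatment on that same footing has a 12.3 kcal/mol barrier above the minimum at the reactant end of the path, in free energy (low modes after Grimme, 1 M) at ωB97M-V/def2-TZVP//B3LYP-D3(BJ)/def2-SVP in the gas phase.

Next we keep the structures as they are and change the method. One set of structures, the saddle point and the minima on both sides as optimised at B3LYP-D3(BJ)/def2-SVP, gives a barrier in electronic energy above the minimum at the reactant end of the path in the gas phase of 14.7 kcal/mol at B3LYP-D3(BJ)/def2-SVP, 17.3 kcal/mol at B3LYP/6-31G(d), 12.8 kcal/mol at PBE0-D3(BJ)/def2-SVP, 14.7 kcal/mol at ωB97X-D/def2-SVP and 14.5 kcal/mol at ωB97M-V/def2-TZVP. Now we take the methods one at a time. In electronic energy in the gas phase, the change from B3LYP-D3(BJ)/def2-SVP to B3LYP/6-31G(d)//B3LYP-D3(BJ)/def2-SVP raises the barrier, counted from the minimum at the reactant end of the path, by 2.6 kcal/mol. In electronic energy in the gas phase, the change from B3LYP-D3(BJ)/def2-SVP to PBE0-D3(BJ)/def2-SVP//B3LYP-D3(BJ)/def2-SVP lowers the barrier, counted from the minimum at the reactant end of the path, by 1.9 kcal/mol. In electronic energy in the gas phase, the change from B3LYP-D3(BJ)/def2-SVP to ωB97X-D/def2-SVP//B3LYP-D3(BJ)/def2-SVP moves the barrier, counted from the minimum at the reactant end of the path, by 0.0 kcal/mol: the two values count as about the same.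

Where does the step lead?

The path has a reaction energy of -18.8 kcal/mol between the minima at the two ends of the path, in electronic energy at B3LYP-D3(BJ)/def2-SVP in the gas phase.

The step has a reaction energy of -21.3 kcal/mol between the minima at the two ends of the path, in electronic energy at ωB97M-V/def2-TZVP//B3LYP-D3(BJ)/def2-SVP in the gas phase.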